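`Cl[C:3]([CH:4]=[CH2:5])=[CH2:9].C/[N:7]=[CH:6]/C1OCCO1`

What does replacing the 1,3-dioxolan-2-yl group on C6 by a cyclopropyl group do to the barrier and to the transition state of this cycloaddition?

As drawn, `Cl[C:3]([CH:4]=[CH2:5])=[CH2:9].C/[N:7]=[CH:6]/C1OCCO1>>C[N:7]1[CH2:9][C:3](Cl)=[CH:4][CH2:5][C@H:6]1C1OCCO1` joins the diene `[CH2:5]=[CH:4][C:3](=[CH2:9])Cl`, with its chlorine on C3, to the imine `C/[N:7]=[CH:6]/C1OCCO1`. C6 carries the 1,3-dioxolan-2-yl group and a hydrogen, and its neighbour N7 carries a methyl group. The ring of that group holds two oxygens, both on the carbon bound to C6. In the partner `C/[N:7]=[CH:6]/C1CC1` the same carbon carries a cyclopropyl group, and the diene stays the same. The changed group sits directly on an atom that gains a bond: C5-C6 forms at this carbon and C9-N7 forms at its neighbour, closing a ring of six atoms. In the same step C6-N7 drops to a single bond, C5-C4 drops to a single bond, C3-C9 drops to a single bond and C4-C3 rises to a double bond.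

The forecaster reasoned that the imine would be the electron-poor partner and the diene the electron-rich one. It reasoned that the two oxygens would pull electron density from the carbon-nitrogen double bond and make that imine a better acceptor. The cyclopropyl group should be a mild donor, and it should leave its imine a slightly poorer dienophile. The forecaster expected the 1,3-dioxolan-2-yl member to have the lower barrier, and it guessed a definite size for the gap.

Unless the sentence names something else, read every energy as electronic energy at ωB97M-V/def2-TZVP on geometries from B3LYP-D3(BJ)/def2-SVP in the gas phase and every barrier as measured from the separated molecules. The blind forecast that the 1,3-dioxolan-2-yl member would have the lower barrier holds: the barrier in electronic energy above the separated molecules at ωB97M-V/def2-TZVP//B3LYP-D3(BJ)/def2-SVP in the gas phase for the cyclopropyl member, 24.4 kcal/mol, is higher than that for the 1,3-dioxolan-2-yl member, 20.8 kcal/mol. On the size of the gap, the blind forecast of 1.5 kcal/mol for the gap by which the 1,3-dioxolan-2-yl member would lie below the other, both barriers taken in electronic energy above the separated molecules at ωB97M-V/def2-TZVP//B3LYP-D3(BJ)/def2-SVP in the gas phase, came out 2.1 kcal/mol too small. Taken from one member to the other, the barrier in electronic energy above the separated molecules at ωB97M-V/def2-TZVP//B3LYP-D3(BJ)/def2-SVP in the gas phase of the cyclopropyl member lies 3.6 kcal/mol above that of the 1,3-dioxolan-2-yl member.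

The changed group stands on C6. The bond to look at now is C5-C6, the new bond at that carbon. C5-C6 at the transition state of the 1,3-dioxolan-2-yl member, 2.30 Å, is shorter than that bond at the transition state of the cyclopropyl member, 2.72 Å. The bond orders are of Wiberg's kind, in the IAO basis, at B3LYP-D3(BJ)/def2-SVP. Read in those terms, the share of its change in bond order that C5-C6 has made at the transition state of the 1,3-dioxolan-2-yl member, 33%, is larger than that at the transition state of the cyclopropyl member, 19%.

The other new bond is C9-N7, at the neighbouring nitrogen. C9-N7 at the transition state of the cyclopropyl member, 1.81 Å, is shorter than that bond at the transition state of the 1,3-dioxolan-2-yl member, 2.03 Å, and the share of its change in bond order that C9-N7 has made at the transition state of the cyclopropyl member, 56%, is larger than that at the transition state of the 1,3-dioxolan-2-yl member, 43%. With the two new bonds of the cyclopropyl member side by side, at the transition state of the cyclopropyl member, C9-N7 is further along than C5-C6. On the position of the saddle point along the path, the transition state is early in both members.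

The path ends at the ring products `CN1CC(Cl)=CC[C@H]1C1OCCO1` and `CN1CC(Cl)=CC[C@H]1C1CC1`. For these two end points, the reaction energy in electronic energy between the separate, relaxed molecules of the two sides at ωB97M-V/def2-TZVP//B3LYP-D3(BJ)/def2-SVP in the gas phase for the cyclopropyl member, -33.8 kcal/mol, is higher than that for the 1,3-dioxolan-2-yl member, -36.9 kcal/mol.

Does the C5-C6 distance at the transition state go along with the barrier here?

In this pair the lower barrier in electronic energy above the separated molecules at ωB97M-V/def2-TZVP//B3LYP-D3(BJ)/def2-SVP in the gas phase goes with the shorter C5-C6 distance at the transition state.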